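In `C/[N:1]=[CH:7]/[O:8][C:9](=O)c1c(F)c(F)c(F)c(F)c1F>>C[N:1]([CH:7]=[O:8])[C:9](=O)c1c(F)c(F)c(F)c(F)c1F`, what does it take to make N1-C9 and break O8-C9?

As drawn, from left to right, this step is a Mumm rearrangement.

Take those two bonds one at a time, reading them off the drawing. N1-C9 forms, and it is a new link: these two atoms are not neighbours in the reactant, where C7 and O8 stand between them. O8-C9 breaks, and this is the link that holds C9 to the oxygen in the reactant. The same step redraws two other bonds. C7-O8 rises to a double bond, and C7-N1 drops to a single bond.

Now the reactant itself. It holds an open chain of four reacting atoms, N1, C7, O8 and C9, joined in that order. N1 carries a methyl group and is doubly bonded to C7. C7 carries one hydrogen and is singly bonded to O8. C9 is a carbonyl carbon: besides O8, it bears a doubly bonded oxygen with no label, and a six-membered benzene ring. Each of the other five carbons of that ring bears a fluorine atom. The ring, its fluorines, the methyl group and the unlabelled carbonyl oxygen are drawn the same on both sides.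

In the product, N1 has three single bonds to carbon: to the methyl group, to C7 and to C9. C7 is now a formyl carbon, with its hydrogen and a double bond to O8, and O8 has C7 as its one neighbour.

Counted from the reactant at its lowest located minimum: electronic energies, gas phase, geometries from B3LYP-D3(BJ)/def2-SVP throughout.

From B3LYP-D3(BJ)/def2-SVP to B3LYP-D3(BJ)/def2-TZVP this step's barrier goes from 21.0 kcal/mol to 21.2 kcal/mol: by +0.2 kcal/mol.

Eight of ten of the 110 steps of its class computed alike show a move between -0.6 kcal/mol and +0.5 kcal/mol, with a median of -0.1 kcal/mol: this step lies inside that span.

A small median move, -0.1 kcal/mol: what counts on a next step of this class computed alike is the allowance, 0.6 kcal/mol around the barrier at B3LYP-D3(BJ)/def2-SVP with the median added: it held in eight of ten or more of these steps.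

For this step the sum is 20.9 kcal/mol and the barrier at B3LYP-D3(BJ)/def2-TZVP 21.2 kcal/mol: 0.3 kcal/mol apart, within the allowance; taken as it is, the barrier at B3LYP-D3(BJ)/def2-SVP misses that at B3LYP-D3(BJ)/def2-TZVP by 0.2 kcal/mol; this step is itself among the 110 steps counted.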